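`C[N+:8](C)([O-:9])[CH2:2]/[CH:1]=[CH:5]/C1CC1>>C[N:8](C)[O:9][C@@H:5](C1CC1)[CH:1]=[CH2:2]`

`C[N+:8](C)([O-:9])[CH2:2]/[CH:1]=[CH:5]/c1cc(F)cc(F)c1>>C[N:8](C)[O:9][C@H:5](c1cc(F)cc(F)c1)[CH:1]=[CH2:2]`

Taken from left to right as drawn, each of the two reactions is a [2,3]-Meisenheimer rearrangement of an allylic amine oxide.

In the cyclopropyl member and the 3,5-difluorophenyl member alike, N8 carries O9 and two methyl groups, and the reacting atoms form one open chain: N8 is bonded to the methylene carbon C2, C2 to C1, and C1 to C5. On the left-hand side of each reaction stands an amine oxide with a formal positive charge on N8 and a formal negative charge on O9, and C1 and C5 are the two carbons of the double bond. On the right-hand side stands an uncharged molecule in which O9 links the dimethylamino nitrogen N8 to C5, and C1 and C2 make up a terminal vinyl group. C5-O9 forms and C2-N8 breaks. C1-C2 rises to a double bond, and C5-C1 drops to a single bond. The one group that is changed is the group on C5: a three-membered carbon ring in the cyclopropyl member, a six-membered phenyl ring with fluorine on its two meta carbons in the 3,5-difluorophenyl member. On both sides this group is attached directly to C5, an atom whose bonds change; on the right-hand side C5 bears O9, C1, one hydrogen and the group, and is a stereocentre. The ring carbon bonded to C5 stands next to such an atom, and the two fluorine atoms of the 3,5-difluorophenyl member sit further off.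

The same structures, those optimised at B3LYP-D3(BJ)/def2-SVP, are used at both levels; lower means more negative or less positive, and a lower member is named only where the two differ by more than 1.0 kcal/mol; the four reaction energies are electronic energies, computed for the gas phase; right-hand side less left-hand side, taken between the reactant and the product, each at its lowest located minimum: that is either member's reaction energy.

Taken at B3LYP/def2-SVP, the reaction energy is -15.5 kcal/mol in the cyclopropyl member's case and -13.9 kcal/mol in the 3,5-difluorophenyl member's; the difference comes to 1.6 kcal/mol, and the lower value belongs to the cyclopropyl member.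

For the reaction energy at B3LYP-D3(BJ)/def2-SVP the calculation returns -14.2 kcal/mol for the cyclopropyl member and -12.7 kcal/mol for the 3,5-difluorophenyl member; the difference comes to 1.5 kcal/mol, and the lower value belongs to the cyclopropyl member.

The difference, the 3,5-difluorophenyl member's reaction energy less the cyclopropyl member's, is itself a reaction energy: that of a formal exchange, the 3,5-difluorophenyl member's reaction run forwards and the cyclopropyl member's run backwards.

On going from B3LYP/def2-SVP to B3LYP-D3(BJ)/def2-SVP the reaction energy of the cyclopropyl member shifts by +1.3 kcal/mol, the one of the 3,5-difluorophenyl member by +1.2 kcal/mol; the difference was +1.6 kcal/mol and becomes +1.5 kcal/mol: a change of 0.1 kcal/mol.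

The count for this class covers 128 pairs built from 81 reactions: a pair's difference changes by a median of 0.6 kcal/mol, against 2.2 kcal/mol for a reaction energy alone, both as sizes; in eight pairs out of ten the change is 1.2 kcal/mol or less; 86 pairs can be ranked at B3LYP/def2-SVP, and at B3LYP-D3(BJ)/def2-SVP the ranking is unchanged in 72, reversed in none and lost, as too close, in 14; this pair is one of the pairs counted for the class.

On a further pair from this class, the difference at B3LYP/def2-SVP serves as the estimate at B3LYP-D3(BJ)/def2-SVP, to within 1.2 kcal/mol eight times out of ten; of the 86 ranked pairs the ranking survives in 72; a difference changes by 0.6 kcal/mol in the median, a reaction energy on its own shifts by 2.2 kcal/mol: at least twice as much; the accuracy of either level is not what these counts test.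

For this pair the rule is off by 0.1 kcal/mol, a miss within the 1.2 kcal/mol that covers eight pairs in ten; the ranking is the same both times: the cyclopropyl member lies lower at B3LYP/def2-SVP and at B3LYP-D3(BJ)/def2-SVP.

How often such an estimate holds was counted on some computed cases of the class; for further cases it may hold less often.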